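`[CH:3]#[N+:8][CH2-:9].COC(=O)c1ccc([C:7]#[CH:4])cc1>>COC(=O)c1ccc([C:7]2=[CH:4][CH2:9][N:8]=[CH:3]2)cc1`

`[CH:3]#[N+:8][CH2-:9].Fc1c(F)c(F)c([C:7]#[CH:4])c(F)c1F>>Fc1c(F)c(F)c([C:7]2=[CH:4][CH2:9][N:8]=[CH:3]2)c(F)c1F`

The two reactions drawn here belong to one class: read from left to right, each is a 1,3-dipolar cycloaddition of a nitrile ylide to an alkyne.

The three-atom partner is the same in both reactions: the nitrile ylide `[CH:3]#[N+:8][CH2-:9]`. In it, C3 carries one hydrogen and is triple-bonded to N8, N8 carries the formal positive charge, and C9 is a methylene end with the formal negative charge. The other partner in each reaction is a terminal alkyne, with one hydrogen on C4 and an aryl group on C7. In both the 4-(methoxycarbonyl)phenyl member and the pentafluorophenyl member, two new bonds form, C3-C7 and C9-C4, and no bond breaks as drawn. C7-C4 is a triple bond in the alkyne and a double bond in the product. The carbon-nitrogen triple bond of the ylide is likewise drawn as a double bond in the product.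

The one change is the aryl group on C7, an atom that gains a new bond. In the 4-(methoxycarbonyl)phenyl member, this group is a benzene ring with a methyl ester para to the ring carbon bonded to C7. In the pentafluorophenyl member, fluorine stands on all five of the other ring carbons.

Each product has a five-membered ring of four carbons and one nitrogen. In that ring, C9 is a methylene carbon between C4 and N8, N8 is double-bonded to C3, and C7 is double-bonded to C4 and still carries the aryl group.

Each structure is optimised at B3LYP-D3(BJ)/def2-SVP, and the harmonic frequencies are computed on it at the same level; both members' barriers are counted from the separated molecules; the barriers are told at B3LYP-D3(BJ)/def2-SVP, in the gas phase, all of them; no lower barrier is named where the two lie within 1.0 kcal/mol; for the free energies every molecule counts as an ideal gas at 1 atm and 298.15 K; from two separated molecules a barrier in free energy also counts the free motion that is lost when the two move as one at the saddle point, which the electronic energy leaves out.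

In electronic energy, the 4-(methoxycarbonyl)phenyl member has a barrier of 6.0 kcal/mol and the pentafluorophenyl member one of 4.2 kcal/mol; the gap is 1.8 kcal/mol, and the lower barrier is the pentafluorophenyl member's.

The barriers in free energy are 17.8 kcal/mol for the 4-(methoxycarbonyl)phenyl member and 16.2 kcal/mol for the pentafluorophenyl member; the gap is 1.6 kcal/mol, and the lower barrier is the pentafluorophenyl member's.

Between electronic energy and free energy the two barriers move by +11.8 kcal/mol (the 4-(methoxycarbonyl)phenyl member) and +12.0 kcal/mol (the pentafluorophenyl member); the pentafluorophenyl member's barrier less the 4-(methoxycarbonyl)phenyl member's makes a gap of -1.8 kcal/mol before the change and of -1.6 kcal/mol after, a move of 0.2 kcal/mol.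

Across 136 counted pairs of 153 reactions in this class, a single barrier moves by a median of 12.6 kcal/mol, the gap of a pair by a median of 0.5 kcal/mol, signs left aside; eight of ten gaps keep within 1.1 kcal/mol; where the gap is called in electronic energy, in 99 pairs, the order holds in free energy in 86, turns in 1 and is too close to call in 12; this pair is among those counted.

Where a further pair of the class comes in, the estimate of the gap in free energy is the gap in electronic energy, to within 1.1 kcal/mol in eight cases of ten; a barrier by itself moves by 12.6 kcal/mol in the median, at least twice as far as a gap (0.5 kcal/mol); the 1.1 kcal/mol comes from the spread of the gaps' moves and holds nothing of the error of the harmonic treatment.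

Worked on this pair: a move of 0.2 kcal/mol, within the 1.1 kcal/mol that eight of ten keep; the pair's order holds: the pentafluorophenyl member has the lower barrier in electronic energy and in free energy.

How often such an estimate holds was counted on some computed cases of the class; for further cases it may hold less often.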